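`C=[C:2]=[C:8](C)[CH3:9].C[N:5]=[C:6]=O`

Two bonds have to be made, C6-C2 and N5-H9, and one has to be given up: C9-H9 breaks. The partners are the allene `C=[C:2]=[C:8](C)[CH3:9]` and the isocyanate `C[N:5]=[C:6]=O`; the product is the amide `C=[C:2]([C:6](=O)[NH:5]C)[C:8](C)=[CH2:9]`. In the allene, C2 is the central carbon, doubly bonded to C8, and C8 carries the methyl group whose carbon is C9 and whose hydrogen is H9. In the isocyanate, N5 is doubly bonded to C6. As drawn, C8-C2 drops to a single bond, C8-C9 rises to a double bond, and N5-C6 drops to a single bond. At the saddle point the reacting atoms C2, C8, C9, H9, N5 and C6 form a ring of six atoms. The saddle point and the minima on both sides of it were optimised at B3LYP-D3(BJ)/def2-SVP, in the gas phase; the two remaining levels enter as single points on those structures.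

How high is the barrier of this hydrogen shift with carbon-carbon bond formation, and by how much does its value differ among the three levels? One convention comes before any value: barriers are counted from the separated molecules; unless something else is named they are given in electronic energy, in the gas phase, at B3LYP-D3(BJ)/def2-SVP. At the geometry's own level the step has a barrier of 28.4 kcal/mol in electronic energy above the separated molecules at B3LYP-D3(BJ)/def2-SVP in the gas phase. The single points of the next level yield a barrier of 36.6 kcal/mol in electronic energy above the separated molecules at M06-2X/def2-TZVP//B3LYP-D3(BJ)/def2-SVP in the gas phase. The third level returns a barrier of 34.5 kcal/mol in electronic energy above the separated molecules at ωB97M-V/def2-TZVP//B3LYP-D3(BJ)/def2-SVP in the gas phase.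

The shifts against the geometry's own level are taken in the same order. In electronic energy in the gas phase, the change from B3LYP-D3(BJ)/def2-SVP to M06-2X/def2-TZVP//B3LYP-D3(BJ)/def2-SVP raises the barrier, counted from the separated molecules, by 8.2 kcal/mol. In electronic energy in the gas phase, the change from B3LYP-D3(BJ)/def2-SVP to ωB97M-V/def2-TZVP//B3LYP-D3(BJ)/def2-SVP raises the barrier, counted from the separated molecules, by 6.2 kcal/mol.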